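`C[C:9]1=[CH:8][CH:7]=[CH:2]C1.O=[N+]([O-])[CH:3]=[CH2:1]>>C[C@:9]12C[C@H:2]([CH:7]=[CH:8]1)[C@@H:3]([N+](=O)[O-])[CH2:1]2`

`CO[C:9]1=[CH:8][CH:7]=[CH:2]C1.O=[N+]([O-])[CH:3]=[CH2:1]>>CO[C@@:9]12C[C@@H:2]([CH:7]=[CH:8]1)[C@H:3]([N+](=O)[O-])[CH2:1]2`

The two reactions drawn here belong to one class: read from left to right, each is a Diels-Alder reaction.

The partner is the same in both: nitroethene, a two-carbon alkene with the nitro group on C3 and a plain methylene end at C1. The ring skeleton is the same too: a five-membered carbon ring with double bonds at C9-C8 and C7-C2, and a ring methylene linking C2 back to C9. In the methyl member, C9 carries a methyl group; in the methoxy member, the same atom carries a methoxy group, joined through its oxygen. That group is the one change between the two reactions, and it stands directly on a reacting atom.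

Push the arrows and both members give the same bond changes. C9-C1 forms and C2-C3 forms, so two new carbon-carbon single bonds tie the alkene across the ends of the diene. No bond breaks as drawn. C9-C8, C7-C2 and C1-C3 each drop to a single bond, and C8-C7 rises to a double bond.

Each product is a bridged bicycle: a six-membered ring of C9, C8, C7, C2, C3 and C1, spanned by the old ring methylene. The methyl or methoxy group stands on the bridgehead C9, and the nitro group stands on C3, next to the other bridgehead, C2.

Which barrier is the lower is said only for gaps over 1.0 kcal/mol; both levels are asked on one set of geometries, optimised at B3LYP-D3(BJ)/def2-SVP; both members' barriers are counted from the separated molecules; the kind of energy and the medium stay the same throughout: electronic energy, in the gas phase. Each member's transition state is the exo one; the endo paths are not compared here.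

The methyl member comes to a barrier of 10.6 kcal/mol at M06-2X/def2-TZVP, the methoxy member to one of 12.2 kcal/mol; the methyl member's is the lower by 1.6 kcal/mol.

At ωB97M-V/def2-TZVP one finds a barrier of 11.4 kcal/mol for the methyl member and of 12.9 kcal/mol for the methoxy member: the two lie 1.5 kcal/mol apart, and the methyl member has the lower barrier.

Set against M06-2X/def2-TZVP, ωB97M-V/def2-TZVP moves the methyl member's barrier by +0.8 kcal/mol and the methoxy member's by +0.7 kcal/mol; with its sign, as the methoxy member's barrier less the methyl member's, the gap reads +1.6 kcal/mol and then +1.5 kcal/mol: a move of 0.1 kcal/mol.

Among 3,577 counted pairs that 3,821 reactions of the class form, barriers move by 0.8 kcal/mol in the median, gaps by 0.2 kcal/mol, each taken without its sign; in eight of ten pairs the gap moves by 0.3 kcal/mol at most; 1,957 of the pairs have a gap that is called at M06-2X/def2-TZVP: at ωB97M-V/def2-TZVP the order is kept in 1,832 of these, turned round in none and too close to call in 125; this pair is among those counted.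

With a further pair of the class in view, carry the gap over from M06-2X/def2-TZVP to ωB97M-V/def2-TZVP unchanged and allow 0.3 kcal/mol, which covers eight cases of ten; a single barrier is another matter: its median move, 0.8 kcal/mol, is at least twice the gap's, 0.2 kcal/mol; the 0.3 kcal/mol comes from the spread of the gaps' moves and holds nothing of the error of either level.

This pair's gap moves by 0.1 kcal/mol, within the 0.3 kcal/mol that eight of ten keep; the methyl member has the lower barrier at M06-2X/def2-TZVP and at ωB97M-V/def2-TZVP alike: the order holds.

How often such an estimate holds was counted on some computed cases of the class; for further cases it may hold less often.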